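`C[SiH2:5][CH2:3]/[CH:1]=[CH:7]/c1ccc(F)cc1>>C[SiH2:5][C@H:7](c1ccc(F)cc1)[CH:1]=[CH2:3]`

`CCC/[CH:7]=[CH:1]/[CH2:3][SiH2:5]C>>CCC[C@@H:7]([CH:1]=[CH2:3])[SiH2:5]C`

The pair shown is made of two reactions of a single class: each time, from left to right as drawn, a 1,3-silyl shift of an allylsilane.

The single change between the two reactions is the group on C7: a fluorinated benzene ring in the 4-fluorophenyl member, an unbranched chain of three carbons in the propyl member. On the left-hand side of each reaction stands one molecule, an unbranched allylsilane: a silicon atom, Si5, bearing one methyl group, is attached to the methylene carbon C3 at the end of the chain C3, C1, C7, whose double bond is drawn trans. On the right-hand side stands an isomer of that molecule, a branched allylsilane with a terminal vinyl group and a stereocentre at C7. The right-hand side has the Si5-C7 bond, which the left-hand side lacks, and the Si5-C3 bond is gone. C3-C1 rises to a double bond and C1-C7 drops to a single bond. The changed group sits directly on C7 on both sides, an atom whose bonds change. On the left-hand side C7 is an alkene carbon, three bonds from Si5; on the right-hand side the group and Si5 are both attached to C7.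

Reaction energies are ranked with their signs, the more negative being the lower, and not ranked at 1.0 kcal/mol or less apart; neither the kind of energy nor the medium changes: each number is an electronic reaction energy in the gas phase; for both members the reaction energy is taken between the reactant and the product, each at its lowest located minimum, right-hand side less left-hand side; the structures of reactants and products were optimised once, at B3LYP-D3(BJ)/def2-SVP, and both levels use them.

At B3LYP-D3(BJ)/def2-SVP the 4-fluorophenyl member shows a reaction energy of 6.2 kcal/mol, the propyl member one of 3.7 kcal/mol: the propyl member is lower in reaction energy by 2.5 kcal/mol.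

At B3LYP-D3(BJ)/def2-TZVP, 5.5 kcal/mol is computed as the reaction energy of the 4-fluorophenyl member, 3.5 kcal/mol as that of the propyl member: a difference of 2.0 kcal/mol, and the propyl member lies lower.

Run the propyl member's reaction forwards and the 4-fluorophenyl member's backwards, on paper: the energy of that exchange is the propyl member's reaction energy less the 4-fluorophenyl member's.

The shifts from B3LYP-D3(BJ)/def2-SVP to B3LYP-D3(BJ)/def2-TZVP are -0.7 kcal/mol (the 4-fluorophenyl member) and -0.2 kcal/mol (the propyl member); that takes the difference from -2.5 kcal/mol to -2.0 kcal/mol: a change of 0.5 kcal/mol.

For 257 counted pairs from 198 reactions of the class, 0.4 kcal/mol is the median size of a difference's change, 0.5 kcal/mol that of a reaction energy's shift; in eight pairs out of ten the change is 0.8 kcal/mol or less; a lower member can be named at B3LYP-D3(BJ)/def2-SVP in 145 pairs: at B3LYP-D3(BJ)/def2-TZVP the same member is lower in 117, the other in none, and the call is too close in 28; this pair is one of the pairs counted for the class.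

If a pair is a new one of this class, the difference at B3LYP-D3(BJ)/def2-SVP serves as the estimate at B3LYP-D3(BJ)/def2-TZVP, to within 0.8 kcal/mol eight times out of ten; of the 145 ranked pairs the ranking survives in 117; a difference changes by 0.4 kcal/mol in the median, a reaction energy on its own shifts by 0.5 kcal/mol: more, though not twice as much; what is measured is the change of level, not the error of either level.

This pair's own difference changes by 0.5 kcal/mol between the two settings, within the rule's 0.8 kcal/mol; and the propyl member keeps the lower reaction energy from B3LYP-D3(BJ)/def2-SVP to B3LYP-D3(BJ)/def2-TZVP.

How often such an estimate holds was counted on some computed cases of the class; for further cases it may hold less often.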